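Let us start with what stands on the board, `C#[C:4][O:6][CH:3](N)[O:5]C`. The central carbon C3 carries four things: a hydrogen, an amino group, the methoxy oxygen O5 and the oxygen O6. On its other side O6 is bonded to C4, the inner carbon of a terminal ethynyl group. O5 has a methyl group as its second neighbour. The products we draw are `N[CH:3]=[O:6]` and `C#[C:4][O:5]C`.

We read off the changes. In the second product C4 is bonded to O5, so O5-C4 forms. O6-C4 breaks, and C3-O5 breaks. C3-O6 rises to a double bond, and with the amino group still on C3 that fragment leaves as the amide. In effect the ethynyl group changes its oxygen, from O6 to O5, while C3 keeps O6. At the saddle point the reacting atoms C3, O5, C4 and O6 form a ring of four atoms.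

How high is the barrier of such an exchange, and how does the number depend on the level we name with it? Before any energy goes on the board we fix our convention: the level is B3LYP-D3(BJ)/def2-SVP in the gas phase and the energies are given in electronic energy, unless something else is named; a barrier is counted from the minimum at the reactant end of the path.

The structures were optimised once, and every other level is a single point on them. As the calculation has it, keeping the structures of the saddle point and of the minima on both sides as B3LYP-D3(BJ)/def2-SVP gave them, the barrier in electronic energy above the minimum at the reactant end of the path in the gas phase is 54.9 kcal/mol at B3LYP-D3(BJ)/def2-SVP, 55.6 kcal/mol at B3LYP/def2-SVP and 59.8 kcal/mol at M06-2X/def2-TZVP.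

What does the dispersion term do within the pair of levels that share everything else? Here we note that at B3LYP-D3(BJ)/def2-SVP, in electronic energy, the D3(BJ) dispersion term moves the barrier, counted from the minimum at the reactant end of the path, by 0.7 kcal/mol, which counts as about the same.

What remains is the other level set against the geometry's own, and we write down that in electronic energy in the gas phase, the change from B3LYP-D3(BJ)/def2-SVP to M06-2X/def2-TZVP//B3LYP-D3(BJ)/def2-SVP raises the barrier, counted from the minimum at the reactant end of the path, by 4.8 kcal/mol.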